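How high is the barrier of the step `COC(=O)[C:1]#[N+:6][N-:8]C.CC(=O)[N:7]=[C:5]=[S:9]>>COC(=O)[c:1]1[n:6][n:8](C)[c:5](=[S:9])[n:7]1C(C)=O`, and how far does that number differ from one level of theory to another when the structures are kept?

Two bonds have to be made: C1-N7 forms and N8-C5 forms. No bond is broken outright: N7-C5 drops to a single bond, and C1-N6, drawn triple on the left, is drawn double in the ring on the right. The ester group stays on C1, the methyl group stays on N8, the acetyl group stays on N7, and S9 stays on C5. The product holds a five-membered ring. As drawn, from left to right, this step is a 1,3-dipolar cycloaddition of a nitrile imine to an isothiocyanate. This way round at the carbon-nitrogen double bond is one of several ways in which these two partners could add: at either double bond of the isothiocyanate group, and either way round at each; calculation alone does not settle which way such partners take in an experiment.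

The saddle point of this addition and the minima on both sides were optimised at B3LYP-D3(BJ)/def2-SVP, and every other level below is a single point on those structures. In the transition state, five of the six labelled atoms form a ring, and a bond that changes only in its computed order, C5-S9, lies outside it. Two questions are open. How high does the saddle point stand, and what does the reaction energy come to at each level?

Energies are given in electronic energy at B3LYP-D3(BJ)/def2-SVP in the gas phase and a barrier is counted from the separated molecules, unless something else is named. For the level of the structures themselves, the calculation finds a barrier that comes to 5.5 kcal/mol above the separated molecules, in electronic energy at B3LYP-D3(BJ)/def2-SVP in the gas phase. The whole step comes with a -75.5 kcal/mol reaction energy between the separate, relaxed molecules of the two sides, in electronic energy at B3LYP-D3(BJ)/def2-SVP in the gas phase.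

The first single point is B3LYP-D3(BJ)/6-31G(d), where only the basis set differs. Its saddle point gives a barrier that comes to 5.5 kcal/mol above the separated molecules, in electronic energy at B3LYP-D3(BJ)/6-31G(d)//B3LYP-D3(BJ)/def2-SVP in the gas phase. For the two ends of the step there is a -74.9 kcal/mol reaction energy between the separate, relaxed molecules of the two sides, in electronic energy at B3LYP-D3(BJ)/6-31G(d)//B3LYP-D3(BJ)/def2-SVP in the gas phase. Set against B3LYP-D3(BJ)/def2-SVP, B3LYP-D3(BJ)/6-31G(d)//B3LYP-D3(BJ)/def2-SVP moves the barrier, counted from the separated molecules, by 0.0 kcal/mol: the two values count as about the same; both barriers are in electronic energy in the gas phase.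

What does B3LYP/6-31G(d) give with this basis set? The saddle point now stands at a barrier that comes to 14.6 kcal/mol above the separated molecules, in electronic energy at B3LYP/6-31G(d)//B3LYP-D3(BJ)/def2-SVP in the gas phase. The two ends are separated by a -64.6 kcal/mol reaction energy between the separate, relaxed molecules of the two sides, in electronic energy at B3LYP/6-31G(d)//B3LYP-D3(BJ)/def2-SVP in the gas phase. Set against B3LYP-D3(BJ)/def2-SVP, B3LYP/6-31G(d)//B3LYP-D3(BJ)/def2-SVP raises the barrier, counted from the separated molecules, by 9.1 kcal/mol; both barriers are in electronic energy in the gas phase.

The third name to try with this basis set is M06-2X/6-31G(d). The calculation here arrives at a barrier that comes to 7.7 kcal/mol above the separated molecules, in electronic energy at M06-2X/6-31G(d)//B3LYP-D3(BJ)/def2-SVP in the gas phase. Its figure for the whole step is a -85.2 kcal/mol reaction energy between the separate, relaxed molecules of the two sides, in electronic energy at M06-2X/6-31G(d)//B3LYP-D3(BJ)/def2-SVP in the gas phase. Set against B3LYP-D3(BJ)/def2-SVP, M06-2X/6-31G(d)//B3LYP-D3(BJ)/def2-SVP raises the barrier, counted from the separated molecules, by 2.2 kcal/mol; both barriers are in electronic energy in the gas phase.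

That leaves two levels with one name and two basis sets. What does ωB97X-D/def2-SVP give? The saddle point comes out with a barrier that comes to 8.9 kcal/mol above the separated molecules, in electronic energy at ωB97X-D/def2-SVP//B3LYP-D3(BJ)/def2-SVP in the gas phase. The step as a whole carries a -85.1 kcal/mol reaction energy between the separate, relaxed molecules of the two sides, in electronic energy at ωB97X-D/def2-SVP//B3LYP-D3(BJ)/def2-SVP in the gas phase. Set against B3LYP-D3(BJ)/def2-SVP, ωB97X-D/def2-SVP//B3LYP-D3(BJ)/def2-SVP raises the barrier, counted from the separated molecules, by 3.4 kcal/mol; both barriers are in electronic energy in the gas phase.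

And what does ωB97X-D/def2-TZVP give? Its saddle point stands at a barrier that comes to 14.0 kcal/mol above the separated molecules, in electronic energy at ωB97X-D/def2-TZVP//B3LYP-D3(BJ)/def2-SVP in the gas phase. The two ends of the step show a -75.3 kcal/mol reaction energy between the separate, relaxed molecules of the two sides, in electronic energy at ωB97X-D/def2-TZVP//B3LYP-D3(BJ)/def2-SVP in the gas phase. Set against B3LYP-D3(BJ)/def2-SVP, ωB97X-D/def2-TZVP//B3LYP-D3(BJ)/def2-SVP raises the barrier, counted from the separated molecules, by 8.5 kcal/mol; both barriers are in electronic energy in the gas phase.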